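In the reactant `C[NH:1]C(O)/[C:6](C)=[CH:7]\O` the amine nitrogen N1 carries a methyl group and one hydrogen, and a single saturated carbon bearing a hydroxyl group links it to C6. C6 carries a methyl group and is doubly bonded to C7, whose substituents are a hydroxyl group and a hydrogen. In the product `C[C-:6]1[C@@H](O)[N@@H+:1](C)[C@H:7]1O` a ring of four atoms has closed. The new bond N1-C7 forms, and C6-C7 drops to a single bond. As drawn, N1 then bears a positive formal charge and C6 a negative one, and both charged atoms are members of the new ring.

From the structures one would expect a difficult step. The forecaster reasoned that an alkene with a hydroxyl group at one end and an alkyl group at the other should accept a neutral amine poorly. It reasoned that nothing attached to C6 could take up the negative charge, and that the methyl group there should destabilize it further. The forecaster argued that separating charge with no surrounding medium should be costly, and that closing so small a ring should compress the angles at N1 and C7. The product was expected to lie high above the reactant, so the transition state should look like the product. The forecaster pictured the new bond forming while the pi bond dissolves, and it expected no intermediate on the way.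

Following the path requires conventions for the quantities quoted. For the energies, the level is B3LYP-D3(BJ)/def2-SVP in the gas phase and the energies are given in electronic energy, unless something else is named; a barrier is counted from the minimum at the reactant end of the path. For the electronic descriptors, the bond orders are of Wiberg's kind, in the IAO basis and the charges are IAO charges.

The thing to watch along the path is the distance between nitrogen and the hydroxyl-bearing alkene carbon. The calculation gives a point on the climb: at 47% of the stretch of the path in which the bonds change the electronic energy at B3LYP-D3(BJ)/def2-SVP in the gas phase is 63.0 kcal/mol above the minimum at the reactant end of the path, with N1-C7 at 2.02 Å (bond order 0.32). Where does the new bond pass the midpoint of its change? According to the calculation, N1-C7 reaches half of its change at 56% of the stretch of the path in which the bonds change. Where does the top of the profile lie? In the calculation, the transition state comes at 70% of that stretch. On the position of the transition state: the blind forecast that the transition state would be late holds: judged by how far the bond changes have come, the transition state is late.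

Beyond the top, the same distance and the energy are the quantities to look at. The calculation places a further point there: at 77% of the stretch of the path in which the bonds change the electronic energy at B3LYP-D3(BJ)/def2-SVP in the gas phase is 65.9 kcal/mol above the minimum at the reactant end of the path, with N1-C7 at 1.80 Å (bond order 0.60). On the shape of the path: the blind forecast that the path would run in one stage holds: the path runs in one stage.

How high is the climb? The calculation gives a barrier of 66.1 kcal/mol in electronic energy above the minimum at the reactant end of the path at B3LYP-D3(BJ)/def2-SVP in the gas phase. A single-point energy on the same geometries gives a barrier of 64.7 kcal/mol in electronic energy above the minimum at the reactant end of the path at ωB97M-V/def2-TZVP//B3LYP-D3(BJ)/def2-SVP in the gas phase. On the height of the barrier: the blind forecast of 48.0 kcal/mol for the barrier in electronic energy above the minimum at the reactant end of the path at B3LYP-D3(BJ)/def2-SVP in the gas phase came out 18.1 kcal/mol too low.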